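In `C[C:8]1=[C:11](c2cc(F)cc(F)c2)[CH2:10][CH:3]=[CH:4][CH2:9]1>>C[c:8]1[c:11](-c2cc(F)cc(F)c2)[cH:10][cH:3][cH:4][cH:9]1.[H][H]` one bond has to be made, H10-H9, and two have to be broken, H10-C10 and C9-H9. As drawn, from left to right, this step is a loss of dihydrogen from a cyclohexa-1,4-diene to an arene.

The reactant `C[C:8]1=[C:11](c2cc(F)cc(F)c2)[CH2:10][CH:3]=[CH:4][CH2:9]1` is a six-membered carbon ring, and going round it gives C8, C11, C10, C3, C4, C9 and back to C8. C10 and C9 are the two methylene carbons of the ring, each with two hydrogens: H10 stands on C10, H9 stands on C9. These two carbons lie opposite each other, three ring bonds apart in either direction. They share no bond, so the two hydrogens that pair up start on separate carbons. The two double bonds of the diene are C8-C11 and C3-C4. C8 carries a methyl group. C11 carries a phenyl ring with fluorine on both meta positions, and none of the bonds in that ring changes. C3 and C4 each carry one hydrogen and no other group, so all the substituents of the ring stand on the C8-C11 double bond. C10 has C11 and C3 as ring neighbours; C9 has C8 and C4.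

What is new in `C[c:8]1[cH:9][cH:4][cH:3][cH:10][c:11]1-c1cc(F)cc(F)c1` is the arene ring. C10-C11, C10-C3, C8-C9 and C9-C4 gain double-bond character, C11-C8 and C4-C3, drawn double in the reactant, are now arene ring bonds, and C10 and C9 each bear one hydrogen. H10 and H9 leave as dihydrogen, `[H][H]`.

Gas phase, electronic energies, barriers from the reactant at its lowest located minimum; the geometries come from B3LYP-D3(BJ)/def2-SVP.

The barrier of this step: 49.8 kcal/mol at M06-2X/def2-TZVP; 49.2 kcal/mol at ωB97M-V/def2-TZVP; the move, -0.6 kcal/mol.

Its class, 73 steps computed alike, has a median of -0.7 kcal/mol for that change, with eight of ten from -0.9 kcal/mol to -0.4 kcal/mol: this step lies inside that span.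

The barrier at M06-2X/def2-TZVP with the class's median added came within 0.3 kcal/mol of the barrier at ωB97M-V/def2-TZVP in eight of ten or more of these steps: allow for as much on a next step of the class.

Tried on this step: 49.1 kcal/mol expected, 49.2 kcal/mol found at ωB97M-V/def2-TZVP: off by 0.1 kcal/mol, inside the allowance.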